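`[N-:5]=[N+:8]=[O:4].CC(C)(C)OC(=O)[C:9](C)=[CH2:7]`

Look at O4, C7, N5 and C9 in `[N-:5]=[N+:8]=[O:4].CC(C)(C)OC(=O)[C:9](C)=[CH2:7]>>CC(C)(C)OC(=O)[C@@:9]1(C)[N:5]=[N:8][O:4][CH2:7]1`: which bonds do you have to make, and which do you have to break? As drawn, from left to right, this step is a 1,3-dipolar cycloaddition of nitrous oxide to an alkene. What stands on the left? You have two molecules. One is nitrous oxide, `[N-:5]=[N+:8]=[O:4]`, a chain of three atoms with a double bond from N5 to N8 and another from N8 to O4; N5 carries the formal negative charge and N8 the formal positive one. The other is the alkene `[CH2:7]=[C:9](C)C(=O)OC(C)(C)C`, whose double bond joins C7 to C9. C7 is a methylene end, and C9 carries a methyl group and a tert-butyl ester group, attached through its carbonyl carbon. What stands on the right? You have one molecule, `CC(C)(C)OC(=O)[C@:9]1(C)[CH2:7][O:4][N:8]=[N:5]1`, with a ring of five atoms: C9, N5, N8, O4 and C7. Two bonds are new: O4-C7 forms and N5-C9 forms. And what is gone? You lose no link between any two atoms, but O4-N8 drops to a single bond and C7-C9 drops to a single bond. The formal charges on N5 and N8 are gone as well. C9 is drawn as a stereocentre with one configuration.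

The two levels differ in how the energy is computed, not in the structures: the geometries are those of B3LYP-D3(BJ)/def2-SVP; reaction energies are differences between the separate, relaxed molecules of the two sides; the comparison is of electronic energies in the gas phase. At B3LYP-D3(BJ)/def2-SVP this step's reaction energy is -4.1 kcal/mol; at B3LYP-D3(BJ)/def2-TZVP it is -0.6 kcal/mol, a shift of +3.5 kcal/mol. Within the class, over 152 counted steps, the same change of level shifts the reaction energy by +4.0 kcal/mol in the median, by +3.4 kcal/mol to +4.7 kcal/mol in eight of ten; this step, one of those counted, lies inside that span. Given a further step of the class, its reaction energy at B3LYP-D3(BJ)/def2-SVP plus 4.0 kcal/mol stands for the one at B3LYP-D3(BJ)/def2-TZVP, give or take 0.7 kcal/mol (how far that span reaches from its median); such a margin covers the move from one level to the other and says nothing of the error left at the second. This step by the rule: -4.1 kcal/mol plus 4.0 kcal/mol comes to -0.1 kcal/mol; the value computed at B3LYP-D3(BJ)/def2-TZVP is -0.6 kcal/mol; the difference, 0.5 kcal/mol, is inside the margin.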